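The forecaster could see the two structures and the list of bonds that change, and it could see no number of the calculation: no length, no charge, no energy. The reaction as drawn is `C[CH2:8]O.N/[N:7]=[CH:2]/N>>C[C@@H:8](O)[C@@H:2](N)[NH:7]N`. Partner A is `C[CH2:8]O`, which bears H8 and C8, and partner B is `N/[CH:2]=[N:7]/N`, which bears C2 and N7. What does the drawing settle? On partner A, C8 carries a methyl group, a hydroxyl group and H8. On partner B, C2 carries an amino group and is doubly bonded to N7, which carries an amino group of its own. C8-H8 breaks, C8-C2 forms, H8-N7 forms, and C2-N7 drops to a single bond. C8, H8, N7 and C2 are the atoms that have to meet. The drawing leaves open how far each bond has moved at the transition state, where that state stands on the path, and what it costs.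

The forecaster pictured the carbon-hydrogen bond adding across the carbon-nitrogen double bond through a tight four-centre arrangement. It reasoned that poor orbital overlap in that cyclic array would make the step intrinsically costly. It expected the hydroxyl group on C8 to be of some help. It reasoned that the nitrogens flanking C2 would feed electron density into the pi system and leave C2 a poor acceptor. It concluded that the partners would be mismatched and that the substituents should do little to ease the barrier. The forecaster assumed that bond formation between the heavy atoms would trail the motion of the hydrogen. It expected C8-C2 to be still long at the transition state and C8-H8 to be clearly stretched. It judged the overall trade of bonds to be roughly balanced in energy, and it expected a central transition state.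

Now each question in turn. Is there one saddle point linking the two sides, or something in between? The path runs in one stage, through a transition state with a single imaginary frequency of 2128i cm-1. What moves in that mode? C8-H8 makes up 56% of the stretching of the three forming and breaking bonds in the imaginary mode, H8-N7 makes up 44% of the stretching of the three forming and breaking bonds in the imaginary mode and C8-C2 makes up 0% of the stretching of the three forming and breaking bonds in the imaginary mode.

A stretched length needs a starting point before it can be judged, so begin with the bond that breaks. The calculation starts from C8-H8 measuring 1.11 Å at the reactant end of the path and arrives at C8-H8 measuring 1.54 Å at the transition state. The forecast of 1.35 Å for C8-H8 came out 0.19 Å too short. What of the new carbon-carbon contact, which has to close between the separated partners? The optimised structure has C8-C2 measuring 2.24 Å. The forecast of 2.20 Å for C8-C2 came out 0.04 Å too short, which counts as a hit. That leaves the landing site of the hydrogen, where H8-N7 measuring 1.32 Å stands beside H8-N7 measuring 1.02 Å at the product end of the path.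

Lengths of different bonds are hard to set side by side. What is needed is a common scale. The charges are IAO charges and the bond orders are of Wiberg's kind, in the IAO basis, at B3LYP-D3(BJ)/def2-SVP. C8-H8 has made 78% of its change in bond order at the transition state, and C8-C2 has made 30% of its change in bond order. H8-N7 has made 38% of its change in bond order. Of the bond drawn double in partner B, the calculation leaves C2-N7 with a bond order of 1.10. And the three bonds as a group? On average the three forming and breaking bonds stand at 49% of their change in bond order, with a synchronicity of 0.70 at the transition state. On where the transition state stands along the path, the blind forecast that the transition state would be central holds: the transition state is central.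

Has charge moved between the partners, and which way? Partner A has given up 0.07 e of charge at the transition state, and partner B has taken up 0.07 e of charge at the transition state. On the atom in transit, the calculation sets H8 with a charge of 0.10 e at the reactant end of the path beside H8 with a charge of 0.32 e at the transition state. On the atom receiving it, N7 with a charge of -0.26 e at the reactant end of the path stands beside N7 with a charge of -0.43 e at the transition state.

Only the height is left, and energies need a common footing before any can be quoted. Energies are given in electronic energy at ωB97M-V/def2-TZVP//B3LYP-D3(BJ)/def2-SVP in the gas phase, unless something else is named, and a barrier is counted from the separated molecules. Which partner pays for the shape of the transition state? The electronic distortion energy of partner B at B3LYP-D3(BJ)/def2-SVP in the gas phase, 14.2 kcal/mol, is smaller than that of partner A, 53.5 kcal/mol. How do these costs combine with what the partners do to each other? The 53.5 kcal/mol of electronic energy to distort partner A, the 14.2 kcal/mol of electronic energy to distort partner B and the electronic interaction energy of 13.3 kcal/mol between them add up to the barrier of 81.0 kcal/mol in electronic energy above the separated molecules at B3LYP-D3(BJ)/def2-SVP in the gas phase. One figure remains, the full climb. It comes out as an 85.5 kcal/mol barrier in electronic energy above the separated molecules at ωB97M-V/def2-TZVP//B3LYP-D3(BJ)/def2-SVP in the gas phase. The blind forecast of 56.0 kcal/mol for the barrier in electronic energy above the separated molecules at ωB97M-V/def2-TZVP//B3LYP-D3(BJ)/def2-SVP in the gas phase came out 29.5 kcal/mol too low.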